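The drawing shows which groups sit on the reacting atoms: `C[n:1]1[n:4][c:2](-c2ccc(Cl)cc2)[o:7][c:9]1=O>>C[N-:1][N+:4]#[C:2]c1ccc(Cl)cc1.O=[C:9]=[O:7]`. As drawn, from left to right, this step is a loss of carbon dioxide from a 1,3,4-oxadiazol-2(3H)-one to a nitrile imine. The reactant is a five-membered ring of N1, N4, C2, O7 and C9. N1 bears a methyl group, and C2 bears a para-chlorophenyl group. C9 is a carbonyl carbon, flanked in the ring by N1 and O7. N4 carries no substituent and is drawn with a double bond to C2. Two bonds break: C2-O7 and N1-C9. Their loss opens the ring at two places and separates C9, O7 and the carbonyl oxygen from the chain of N1, N4 and C2. In carbon dioxide, C9-O7 rises to a double bond, beside the double bond that C9 already has to the carbonyl oxygen. The other product is an open chain in which N1 is drawn with a formal negative charge, N4 with a formal positive charge, and C2-N4 as a triple bond. A solvent model enters by single points alone, on the geometries optimised in the gas phase; barriers are heights above the reactant at its lowest located minimum; barriers are told in electronic energy, at B3LYP-D3(BJ)/def2-SVP. In the gas phase this step's barrier is 55.0 kcal/mol; in a conductor-like polarizable continuum model of acetonitrile it is 51.2 kcal/mol, a shift of -3.8 kcal/mol with the change of medium. In the class as counted, 111 steps, this change of medium moves the barrier by -4.0 kcal/mol in the median; -5.4 kcal/mol to -2.7 kcal/mol covers eight of ten steps; this step, itself counted, lies within that span. For a further step that belongs to this class, take 4.0 kcal/mol off its barrier in the gas phase to estimate the one in the conductor-like model of acetonitrile, in most cases within 1.4 kcal/mol, the farthest that the span runs from its median; that margin is on the change of medium alone. Taking this step as the case, 55.0 kcal/mol less 4.0 kcal/mol is 51.0 kcal/mol, beside 51.2 kcal/mol computed in the conductor-like model of acetonitrile; the two lie 0.2 kcal/mol apart, inside the margin; with nothing taken off the gap would be 3.8 kcal/mol.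

How often such an estimate holds was counted on some computed cases of the class; for further cases it may hold less often.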